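A: One reactant, `C/[CH:8]=[CH:2]/[CH2:3][CH2:5]/[CH:7]=[CH:9]/Br`, and two paths leading out of it. It is an open chain: a double bond between C8 and C2, with a methyl group on C8; a double bond between C7 and C9, with bromine on C9; and the two methylene carbons C3 and C5 linking them.

B: Which bonds change on each path?

A: The same list on both. C8-C9 forms and C3-C5 breaks. C2-C3 rises to a double bond, and C5-C7 rises to a double bond. C8-C2 drops to a single bond, and C7-C9 drops to a single bond. The carbon with the methyl group ends up joined to the carbon with the bromine, and C3 and C5 each become the methylene end of a vinyl group.

B: If the bonds are the same, what differs?

A: The name of the path and the product. At the transition state the reacting atoms form a ring of six atoms, and that ring is a boat on one path and a chair on the other. The boat path leads to `[CH2:3]=[CH:2][C@@H:8](C)[C@@H:9](Br)[CH:7]=[CH2:5]`, the chair path to `[CH2:3]=[CH:2][C@H:8](C)[C@@H:9](Br)[CH:7]=[CH2:5]`. In both products C8 and C9 are neighbouring stereocentres, each carrying a vinyl group. Read side by side, the two products have opposite configuration at C8 and the same configuration at C9.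

B: Then the open questions. What happens at C8-C9 and C3-C5 at each transition state, and what barrier does each path have from the common reactant?

A: Start with the bonds. By bond order is meant the Wiberg bond order in the IAO basis, at B3LYP-D3(BJ)/def2-SVP. Take the chair path. In the optimised structure, C8-C9 has covered 47% of the way to its product bond order at the chair transition state, and C3-C5 has covered 59% of the way to its product bond order.

B: And the boat?

A: There the calculation finds that C8-C9 has covered 37% of the way to its product bond order at the boat transition state, and C3-C5 has covered 67% of the way to its product bond order.

B: Which of the two bonds has gone further on that path?

A: At the boat transition state, C3-C5 is further along than C8-C9.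

B: Where do the two saddle points stand along their paths?

A: In the calculation, the transition state is central in both paths.

B: Now the heights, counted from the one reactant.

A: What follows is electronic energy at ωB97M-V/def2-TZVP on geometries from B3LYP-D3(BJ)/def2-SVP in the gas phase wherever nothing else is named, with each barrier counted from the reactant at its lowest located minimum. Set side by side, from the chair path to the boat path the barrier in electronic energy above the reactant at its lowest located minimum at ωB97M-V/def2-TZVP//B3LYP-D3(BJ)/def2-SVP in the gas phase goes up by 9.4 kcal/mol, from 39.4 kcal/mol to 48.8 kcal/mol. The chair path is favoured over the boat path, of the paths computed.

B: What sets the two transition states apart? Has one come further overall?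

A: The mean share of their change in bond order that the two forming and breaking bonds have made at the chair transition state, 53%, and that at the boat transition state, 52%, are about the same.

B: And the balance between the forming bond and the breaking bond?

A: The synchronicity at the boat transition state, 0.72, is smaller than that at the chair transition state, 0.89.

B: How do the two product sides compare with the reactant?

A: The reaction energy in electronic energy between the separate, relaxed molecules of the two sides at ωB97M-V/def2-TZVP//B3LYP-D3(BJ)/def2-SVP in the gas phase on the chair path, 0.4 kcal/mol, and that on the boat path, -0.2 kcal/mol, are about the same.

B: Is there a second pair of barriers to set beside the first?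

A: Yes, the barrier in electronic energy above the reactant at its lowest located minimum at B3LYP-D3(BJ)/def2-SVP in the gas phase on the chair path, 33.7 kcal/mol, is lower than that on the boat path, 41.2 kcal/mol.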